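Let us start with what is drawn in `F[C:2]([CH2:1][CH2:4][CH:5]=[CH2:8])=[CH2:7]`. A fluorine sits on C2, an inner alkene carbon, and C2 is doubly bonded to the methylene end C7. C2 also carries the methylene C1, which is linked to the methylene C4. On the other side, C5 bears only hydrogen and is doubly bonded to the terminal C8. In this step C8-C7 forms and C4-C1 breaks. C1-C2 rises to a double bond and C5-C4 rises to a double bond. C2-C7 drops to a single bond and C8-C5 drops to a single bond. The six reacting atoms form a ring at the transition state, and its shape is a boat. What we draw on the right, `F[C:2](=[CH2:1])[CH2:7][CH2:8][CH:5]=[CH2:4]`, is the same compound with the labels exchanged.

The forecaster reasoned that identical compounds on both sides should leave no reaction energy at all. For the barrier, the forecaster argued that the boat should cost extra over a chair because the two allyl parts would lie eclipsed. It expected the fluorine on C2 to trim the barrier slightly, since C2 would neither gain nor lose a bond.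

Now we need an energy, and a convention for it: the level is ωB97M-V/def2-TZVP//B3LYP-D3(BJ)/def2-SVP in the gas phase and the energies are given in electronic energy, unless something else is named; a barrier is counted from the reactant at its lowest located minimum. On the balance of the two sides, the blind forecast of 0.0 kcal/mol for the reaction energy in electronic energy between the separate, relaxed molecules of the two sides at ωB97M-V/def2-TZVP//B3LYP-D3(BJ)/def2-SVP in the gas phase came out exactly right, which counts as a hit. For the climb, the calculation gives a 44.8 kcal/mol barrier in electronic energy above the reactant at its lowest located minimum at ωB97M-V/def2-TZVP//B3LYP-D3(BJ)/def2-SVP in the gas phase. Against that number, the blind forecast of 41.0 kcal/mol for the barrier in electronic energy above the reactant at its lowest located minimum at ωB97M-V/def2-TZVP//B3LYP-D3(BJ)/def2-SVP in the gas phase came out 3.8 kcal/mol too low.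

We walk through the kinds of energy next. According to the calculation, going from electronic energy to electronic energy with zero-point energy lowers the barrier, counted from the reactant at its lowest located minimum, by 1.3 kcal/mol. One step on, going from electronic energy to enthalpy lowers the barrier, counted from the reactant at its lowest located minimum, by 1.9 kcal/mol. The free energy of activation is the free energy of the transition state minus that of the reactant, thermal and entropic terms included. With these terms in place the calculation gives a 45.0 kcal/mol barrier in free energy (harmonic, 1 M) above the reactant at its lowest located minimum at ωB97M-V/def2-TZVP//B3LYP-D3(BJ)/def2-SVP in the gas phase. With the other handling of the soft vibrations, going from electronic energy to free energy (low modes after Grimme, 1 M) moves the barrier, counted from the reactant at its lowest located minimum, by 0.4 kcal/mol, which counts as about the same.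

Then we keep the saddle point fixed and change the method: the calculation finds that on this one geometry the barrier in electronic energy above the reactant at its lowest located minimum in the gas phase comes to 39.1 kcal/mol at B3LYP-D3(BJ)/def2-SVP, 41.5 kcal/mol at PBE0-D3(BJ)/def2-SVP, 40.2 kcal/mol at PBE0-D3(BJ)/def2-TZVP and 44.8 kcal/mol at ωB97M-V/def2-TZVP. Finally we wrap a continuum around the molecule, where going from the gas phase to the SMD (solvation model based on density) continuum model of acetonitrile at B3LYP-D3(BJ)/def2-SVP, in electronic energy, moves the barrier by 0.6 kcal/mol, which counts as about the same, and the calculation also finds that going from the gas phase to the SMD (solvation model based on density) continuum model of toluene at B3LYP-D3(BJ)/def2-SVP, in electronic energy, moves the barrier by 0.2 kcal/mol, which counts as about the same.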